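Notes to self, starting at the reactant end of the path, where no bond has started to change: the molecule there is `C=CCOc1ccc(C2CC2)cc1`, and the step as drawn is `c1c[c:6](C2CC2)[cH:5][cH:7][c:3]1[O:9][CH2:2][CH:8]=[CH2:4]>>C1=C[C:6](C2CC2)=[CH:5][C@H:7]([CH2:4][CH:8]=[CH2:2])[C:3]1=[O:9]`.

As drawn, from left to right, this step is a Claisen-type [3,3]-sigmatropic rearrangement of an allyl vinyl or allyl aryl ether, sulfide or amine.

The reactant is an allyl aryl ether: a benzene ring with two substituents para to each other, an allyloxy chain on one carbon and a cyclopropyl group on the opposite one. Walking along the labels, C3 is the ring carbon that carries O9. O9 is bonded to the methylene C2, C2 to the CH carbon C8, and C8 is double-bonded to the terminal methylene C4. The allyl chain bears nothing beyond its hydrogens. On the ring, C7 is a CH carbon beside C3, and C5 is the CH carbon beside C7. C6 comes next, and it carries the cyclopropyl group, the one substituent on any reacting carbon. The other two ring carbons are unlabelled CH carbons.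

The product is `[CH2:2]=[CH:8][CH2:4][C@H:7]1[CH:5]=[C:6](C2CC2)C=C[C:3]1=[O:9]`, a cyclohexadienone. Its six-membered ring holds the ketone carbon C3, double-bonded to O9. Beside it stands C7, now a saturated stereocentre as drawn, with its hydrogen and the allyl chain. The cyclopropyl group is still on C6. The chain is attached through C4, the carbon that was its terminal methylene in the reactant, and C2 is now the terminal methylene.

One bond forms and one breaks: the new bond C7-C4 closes between ring and chain, and O9-C2 breaks. The other changes are changes of order. C3-O9 rises to a double bond, C2-C8 rises to a double bond, and C8-C4 drops to a single bond. In the ring, C7-C3 and C7-C5 each drop to a single bond, and C5-C6 rises to a double bond. The two unlabelled ring carbons are joined by a double bond in the product as drawn.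

At the saddle point, six of the labelled atoms form a boat-shaped ring: C7, C3, O9, C2, C8 and C4. C5 and C6 lie outside that ring, and so does the changing bond C5-C6.

Counted from the minimum at the reactant end of the path, the energies are electronic, at B3LYP-D3(BJ)/def2-SVP in the gas phase; how far a bond has come is measured by the share made of its change in Wiberg bond order from end to end of the path.

37.1 kcal/mol is the barrier, +11.2 kcal/mol the reaction energy.

At the saddle point C7-C4 measures 2.29 Å (bond order 0.33) and O9-C2 measures 2.22 Å (bond order 0.24).

The 2,117 steps of its class, computed alike, have a median of 44% for how far the two forming and breaking bonds have come at the saddle point, and eight of ten lie between 37% and 54%; here it is 55% on the mean: this step lies at the upper edge of that span, within a point of its end.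

Up to a reaction energy of -16.3 kcal/mol, their median, these steps make up the more downhill half, with saddle points at a median of 41%; the other half at 46%: in this class the bonds have come less far at the saddle points of the more downhill steps; this step is of the less downhill half.

Its class beside two others computed alike, in the order of their median reaction energies; each gives that median and the median of how far the bonds have come at the saddle points: an intramolecular Diels-Alder reaction, 166 steps: -36.3 kcal/mol, 35%; this step's class, 2,117 steps: -16.3 kcal/mol, 44%; a 1,5-shift of an acyl group between the two oxygens of an enol ester of a 1,3-dicarbonyl compound, 73 steps: +0.3 kcal/mol, 50%.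

On a next step of this step's class allow for 10 points to either side of the class's median: eight of ten or more of its steps lie within that; less far the more downhill that next step is.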